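`C=C[N:4]=[N+:6]=[N-:8].CC(=O)N(C)C[C:1]#[CH:7]`

A vinyl group sits on N4 and a methylene group sits on C1 in the reaction as drawn, `C=C[N:4]=[N+:6]=[N-:8].CC(=O)N(C)C[C:1]#[CH:7]>>C=C[n:4]1[n:6][n:8][c:1](CN(C)C(C)=O)[cH:7]1`. As drawn, from left to right, this step is a 1,3-dipolar cycloaddition of an azide to an alkyne.

The left side holds two molecules. The azide `C=C[N:4]=[N+:6]=[N-:8]` is a chain of N4, N6 and N8, with a positive formal charge on N6, a negative one on N8, and the vinyl carbon attached at N4. The alkyne `[CH:7]#[C:1]CN(C)C(C)=O` has a triple bond between C1 and C7; C7 carries a hydrogen, and C1 is joined to the methylene carbon. That methylene carbon is bonded to an amide nitrogen, which bears a methyl group and an acetyl group. The right side holds one molecule, `C=C[n:4]1[cH:7][c:1](CN(C)C(C)=O)[n:8][n:6]1`, with a five-membered ring of three nitrogens and two carbons. Two bonds are new: N4-C7 forms between the vinyl-bearing nitrogen and the hydrogen-bearing carbon, and N8-C1 forms between the terminal azide nitrogen and the carbon with the methylene group. No link between two atoms is gone. C7-C1, a triple bond on the left, and N4-N6 and N6-N8, double bonds on the left, are ring bonds on the right. The product as drawn carries no formal charge on N6 or N8.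

Both levels are run on one set of geometries, from B3LYP-D3(BJ)/def2-SVP; all energies are electronic energies in the gas phase; by reaction energy is meant the difference between the separate, relaxed molecules of the two sides. From B3LYP/def2-SVP to B3LYP-D3(BJ)/def2-SVP this step's reaction energy goes from -70.8 kcal/mol to -76.4 kcal/mol; the shift is -5.6 kcal/mol. In this class, with 427 steps counted, the shift has a median of -6.7 kcal/mol, eight of ten from -8.2 kcal/mol to -5.3 kcal/mol; among those counted, this step lies inside that span. With a further step of this class in hand, the estimate of the reaction energy at B3LYP-D3(BJ)/def2-SVP is the value at B3LYP/def2-SVP less 6.7 kcal/mol; the margin is 1.5 kcal/mol (how far the span above reaches from its median); what the margin covers is the shift's spread among the counted steps, not the error of either level. Worked on this step, -70.8 kcal/mol less 6.7 kcal/mol makes -77.5 kcal/mol; at B3LYP-D3(BJ)/def2-SVP the calculation gives -76.4 kcal/mol, 1.1 kcal/mol away, inside the margin.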